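Read as drawn, the diene `C/[CH:9]=[CH:7]/[CH:4]=[CH:1]/OC(C)=O` carries an acetoxy group on its terminus C1 and a methyl group on its other terminus C9, with C4 and C7 between them. The partner `C/[CH:5]=[CH:3]/[N+](=O)[O-]` has a nitro group on C3 and a methyl group on C5. In the product `CC(=O)O[C@H:1]1[CH:4]=[CH:7][C@@H:9](C)[C@@H:5](C)[C@@H:3]1[N+](=O)[O-]` the bonds C9-C5 and C1-C3 are new bonds, and a cyclohexene has closed. C9-C7 drops to a single bond, C4-C1 drops to a single bond, and C5-C3 drops to a single bond, while C7-C4 rises to a double bond. The reacting atoms form a ring of six at the transition state, which is exo.

The forecaster reasoned that the acetoxy group should raise the diene's highest occupied orbital and that the nitro group should lower the partner's lowest unoccupied orbital. It reasoned that the orbital match should therefore help the addition. The forecaster judged that substituents at both diene termini and on the alkene would keep the barrier somewhat above that of a bare diene. For the reaction energy, the forecaster argued that two pi bonds would be traded for two sigma bonds, with some of the gain expected to be given back by four substituents around the new ring.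

A convention is needed at this point: energies are given in electronic energy at ωB97M-V/def2-TZVP//B3LYP-D3(BJ)/def2-SVP in the gas phase, unless something else is named, and a barrier is counted from the separated molecules. For the climb to the saddle point, the calculation yields a barrier in electronic energy above the separated molecules at ωB97M-V/def2-TZVP//B3LYP-D3(BJ)/def2-SVP in the gas phase that comes to 15.2 kcal/mol. On the height of that climb, the blind forecast of 19.0 kcal/mol for the barrier in electronic energy above the separated molecules at ωB97M-V/def2-TZVP//B3LYP-D3(BJ)/def2-SVP in the gas phase lies 3.8 kcal/mol over the calculated value. The energy of the overall step is a -46.1 kcal/mol reaction energy in electronic energy between the separate, relaxed molecules of the two sides at ωB97M-V/def2-TZVP//B3LYP-D3(BJ)/def2-SVP in the gas phase. The blind forecast of -37.0 kcal/mol for the reaction energy in electronic energy between the separate, relaxed molecules of the two sides at ωB97M-V/def2-TZVP//B3LYP-D3(BJ)/def2-SVP in the gas phase lies 9.1 kcal/mol over the calculated value.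

The same saddle point can be counted from another starting point. Taking the two partners already associated, one obtains a barrier in electronic energy above the complex of the two partners at ωB97M-V/def2-TZVP//B3LYP-D3(BJ)/def2-SVP in the gas phase that comes to 19.0 kcal/mol.

The remaining variable is the level applied to fixed geometries: keeping the structures of the saddle point and of the minima on both sides as B3LYP-D3(BJ)/def2-SVP gave them, the barrier in electronic energy above the separated molecules in the gas phase is 7.6 kcal/mol at B3LYP-D3(BJ)/def2-SVP, 14.5 kcal/mol at M06-2X/def2-TZVP, 11.0 kcal/mol at PBE0-D3(BJ)/def2-TZVP, 12.0 kcal/mol at ωB97X-D/def2-SVP and 15.2 kcal/mol at ωB97M-V/def2-TZVP. Against the geometry's own level, in electronic energy in the gas phase, the change from B3LYP-D3(BJ)/def2-SVP to PBE0-D3(BJ)/def2-TZVP//B3LYP-D3(BJ)/def2-SVP raises the barrier, counted from the separated molecules, by 3.4 kcal/mol. Likewise, in electronic energy in the gas phase, the change from B3LYP-D3(BJ)/def2-SVP to ωB97X-D/def2-SVP//B3LYP-D3(BJ)/def2-SVP raises the barrier, counted from the separated molecules, by 4.4 kcal/mol. Finally, in electronic energy in the gas phase, the change from B3LYP-D3(BJ)/def2-SVP to M06-2X/def2-TZVP//B3LYP-D3(BJ)/def2-SVP raises the barrier, counted from the separated molecules, by 6.8 kcal/mol.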